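Student: How high is the barrier when propene adds through one of its own carbon-hydrogen bonds to this isocyanate, and what does the saddle point look like?

Let me begin with what a forecaster could see and what was hidden. Visible were the two reactants, `[H]/N=C(/C)[N:7]=[C:6]=O` and `C=[CH:1]C`, and the single product, `[H]/N=C(/C)[NH:7][C:6](=O)[C:1](=C)C`, along with the bonds that change. Hidden was every number of the calculation. Reading the drawings side by side, C6-C1 forms, N7-H1 forms and C1-H1 breaks, while N7-C6 drops to a single bond. The reacting atoms C1, H1, N7 and C6 make up a ring of four atoms at the transition state.

From this the forecaster reasoned toward a barrier. It reasoned that the hydrogen to be handed over is a vinylic one, with a strong bond to its carbon. The forecaster thought that the electrons of such a bond would be poorly arranged for a cyclic shift in so small a ring. The forecaster argued that the amidine group on the nitrogen should help the carbon-carbon bond, and it thought that this group would do nothing much for the hydrogen transfer. The methyl group was thought to help only weakly. The barrier was therefore expected to lie above what pericyclic reactions usually need. On the geometry, the forecaster pictured the hydrogen roughly between its two heavy neighbours. The bond to carbon should be stretched, and the bond to nitrogen was expected to be somewhat longer than in the product. Weighing the strong bond being broken against a product that should be favourable in energy, the forecaster expected a central transition state.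

The RGD1 data set gives the saddle point and the energies: electronic energies at B3LYP-D3/TZVP in the gas phase, each side as the set optimised it, each molecule on its own. Ours, on the set's geometries, are the bond orders (Wiberg, IAO basis) and the IAO charges, at B3LYP-D3(BJ)/def2-SVP. The set assigned the saddle point to this reaction with a trained classifier, and it reports no path followed from it at a DFT level.

Take the hydrogen and its old partner to begin with. The optimised saddle point has C1-H1 measuring 1.25 Å at the transition state; the forecast of 1.40 Å for C1-H1 is 0.15 Å longer than the calculated value and counts as a hit. Next look toward the nitrogen, where the same structure shows N7-H1 measuring 1.53 Å. For that distance, the forecast of 1.30 Å for N7-H1 is 0.23 Å shorter than the calculated value. The remaining contact of the ring is the new carbon-carbon bond, and the geometry has C6-C1 measuring 1.72 Å.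

Bond orders tell how much of each change is present at the saddle point. In shares of the change: C6-C1 stands at 66% of its change in bond order, and C1-H1 stands at 49% of its change in bond order. For the bond to nitrogen, N7-H1 stands at 29% of its change in bond order. C6-C1 is further along than N7-H1 at the transition state. The bond that only changes its order shows a bond order of 1.40 for N7-C6 at the transition state. Averaging gives one figure for the whole ring: on average the three forming and breaking bonds stand at 48% of their change in bond order. As to where the saddle point stands between the two sides, the blind forecast that the transition state would be central holds: the transition state is central.

Now the energies. The two sides differ by a -18.2 kcal/mol reaction energy. The way back has a 76.2 kcal/mol reverse barrier above the product. In the forward direction, which is what you asked about, the calculation finds a barrier of 58.1 kcal/mol above the separate reactants. The blind forecast of 45.0 kcal/mol for the barrier lies 13.1 kcal/mol under the calculated value.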